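`CO[CH:2]=[CH2:10].N#Cc1cccc([C:3](=[O:8])[O:5][OH:6])c1>>CO[C@H:2]1[CH2:10][O:6]1.N#Cc1cccc([C:3]([OH:8])=[O:5])c1`

`FC(F)(F)C(F)(F)[CH:2]=[CH2:10].N#Cc1cccc([C:3](=[O:8])[O:5][OH:6])c1>>FC(F)(F)C(F)(F)[C@H:2]1[CH2:10][O:6]1.N#Cc1cccc([C:3]([OH:8])=[O:5])c1`

Taken from left to right as drawn, each of the two reactions is an epoxidation of an alkene by a peracid (the Prilezhaev reaction).

The single change between the two structures is the group on C2: the methoxy member has a methoxy group there, and the pentafluoroethyl member has a pentafluoroethyl group. On the left-hand side of each reaction stand two molecules: an alkene and a peracid whose benzene ring carries a cyano group. The peracid is one and the same in both members. On the right-hand side stand an epoxide, with a three-membered ring of two carbons and one oxygen, and the carboxylic acid of that benzene ring.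

The bonds that change are the same in both members. O6 is bonded to O5 and H6 on the left-hand side, and to C2 and C10 on the right-hand side. C10-O6 forms and C2-O6 forms, closing the ring. O6-O5 breaks and O6-H6 breaks. H6-O8 forms, giving the acid its hydroxyl group. C10-C2 drops to a single bond. O5-C3 rises to a double bond, and C3-O8 drops to a single bond.

The methoxy group is joined to C2 through its oxygen, the pentafluoroethyl group through a carbon bearing two fluorines. On the left-hand side the group sits on C2, one end of the double bond, and C10 is the methylene end. On the right-hand side it sits on C2 of the ring, again directly on an atom whose bonds change. The acid on the right-hand side is without it.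

Which member has the lower, that is the more negative, reaction energy is said only for differences above 1.0 kcal/mol; structures are not part of the comparison: reactants and products are those optimised at B3LYP-D3(BJ)/def2-SVP for both levels; one definition serves both members: right-hand side less left-hand side, taken between the separate, relaxed molecules of the two sides; the reaction energies compared are electronic ones, for the gas phase. Taken at B3LYP-D3(BJ)/def2-SVP, the reaction energy is -48.5 kcal/mol in the methoxy member's case and -48.0 kcal/mol in the pentafluoroethyl member's; neither is named as the lower, since 0.5 kcal/mol is too close to call. For the reaction energy at ωB97M-V/def2-TZVP the calculation returns -50.7 kcal/mol for the methoxy member and -49.1 kcal/mol for the pentafluoroethyl member; the methoxy member's reaction energy is the lower of the two, by 1.6 kcal/mol. Subtracting the methoxy member's reaction energy from the pentafluoroethyl member's gives the energy of a formal exchange: the pentafluoroethyl member's reaction forwards, the methoxy member's backwards. Between B3LYP-D3(BJ)/def2-SVP and ωB97M-V/def2-TZVP the shifts in reaction energy are -2.2 kcal/mol for the methoxy member, -1.1 kcal/mol for the pentafluoroethyl member; the difference between the two changes by 1.1 kcal/mol, from +0.5 kcal/mol to +1.6 kcal/mol. In this class, where 570 pairs of 412 reactions are counted, the median shift of a reaction energy is 1.8 kcal/mol in size, the median change of a difference 0.2 kcal/mol; eight in ten differences change by 0.5 kcal/mol or less; ranking is possible at B3LYP-D3(BJ)/def2-SVP for 314 pairs: at ωB97M-V/def2-TZVP the ranking comes out the same in 289, opposite in none, too close to call in 25; the pairs counted for the class include this pair. Given a further pair from this class, the difference at B3LYP-D3(BJ)/def2-SVP serves as the estimate at ωB97M-V/def2-TZVP, to within 0.5 kcal/mol eight times out of ten; the lower member stays the lower in 289 of 314 pairs that can be ranked; a difference changes by 0.2 kcal/mol in the median, a reaction energy on its own shifts by 1.8 kcal/mol: at least twice as much; agreement between the two settings is counted; the accuracy of either level is a separate matter. For this pair the rule is off by 1.1 kcal/mol, a miss outside the 0.5 kcal/mol that covers eight pairs in ten; no ranking can be given at B3LYP-D3(BJ)/def2-SVP; at ωB97M-V/def2-TZVP the methoxy member is the lower.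

How often such an estimate holds was counted on some computed cases of the class; for further cases it may hold less often.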